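`FC(F)(F)[C:3]([O:2][C@H:6](c1ccc(Cl)cc1)[CH:9]=[CH2:7])=[NH:4]`

Ring first: O2, C3, N4, C7, C9 and C6, six reacting atoms in a loop, and this loop is where the bonds change. The step as drawn is `FC(F)(F)[C:3]([O:2][C@H:6](c1ccc(Cl)cc1)[CH:9]=[CH2:7])=[NH:4]>>FC(F)(F)[C:3](=[O:2])[NH:4][CH2:7]/[CH:9]=[CH:6]/c1ccc(Cl)cc1`. As drawn, from left to right, this step is a [3,3]-sigmatropic rearrangement of an allylic imidate to an amide (the Overman type).

Reading the left side: C3 carries the trifluoromethyl group, is bonded to O2 and is double-bonded to N4. O2 leads on to C6, a stereocentre bearing the chlorophenyl ring. C6 carries the vinyl end, C9 and then the terminal C7. Now the right side. O2-C6 breaks. N4-C7 forms, joining the nitrogen to the terminal carbon. C3-O2 rises to a double bond, and N4-C3 drops to a single bond. C6-C9 rises to a double bond, and C9-C7 drops to a single bond. C6 is now an alkene carbon, so the drawn stereocentre is gone, and the new alkene is drawn trans. At the saddle point the six atoms lie roughly as in the chair form of cyclohexane.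

Three things are open for these notes. How high is the saddle point? From which starting point is that height counted? How far does the number move with the level of theory and with the medium?

Here the level is ωB97M-V/def2-TZVP//B3LYP-D3(BJ)/def2-SVP in the gas phase, energies are told in electronic energy and a barrier is measured from the reactant at its lowest located minimum, save where something else is named. On that footing the calculation has a barrier of 33.2 kcal/mol in electronic energy above the reactant at its lowest located minimum at ωB97M-V/def2-TZVP//B3LYP-D3(BJ)/def2-SVP in the gas phase.

Now the starting point. The minimum at the reactant end of the path is a zero of its own. Counted from there, the saddle point has a barrier of 25.3 kcal/mol in electronic energy above the minimum at the reactant end of the path at ωB97M-V/def2-TZVP//B3LYP-D3(BJ)/def2-SVP in the gas phase.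

Next, keep the geometries and change the level of theory. On the geometries optimised at B3LYP-D3(BJ)/def2-SVP, the saddle point's and those of the minima on both sides, the barrier in electronic energy above the reactant at its lowest located minimum in the gas phase comes to 27.0 kcal/mol at B3LYP-D3(BJ)/def2-SVP, 34.9 kcal/mol at M06-2X/def2-TZVP, 32.9 kcal/mol at ωB97X-D/def2-TZVP and 33.2 kcal/mol at ωB97M-V/def2-TZVP. Set against the geometry's own level, from B3LYP-D3(BJ)/def2-SVP to M06-2X/def2-TZVP//B3LYP-D3(BJ)/def2-SVP the barrier, counted from the reactant at its lowest located minimum, rises by 7.9 kcal/mol; both barriers are in electronic energy in the gas phase. Beside that shift, from B3LYP-D3(BJ)/def2-SVP to ωB97X-D/def2-TZVP//B3LYP-D3(BJ)/def2-SVP the barrier, counted from the reactant at its lowest located minimum, rises by 5.9 kcal/mol; both barriers are in electronic energy in the gas phase.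

Solvent shifts come last: two media, with two continuum models each. Going from the gas phase to a conductor-like polarizable continuum model of acetonitrile at B3LYP-D3(BJ)/def2-SVP, in electronic energy, lowers the barrier, counted from the reactant at its lowest located minimum, by 3.7 kcal/mol. With the second model, going from the gas phase to the SMD (solvation model based on density) continuum model of acetonitrile at B3LYP-D3(BJ)/def2-SVP, in electronic energy, lowers the barrier, counted from the reactant at its lowest located minimum, by 4.1 kcal/mol. Turning to the other medium, going from the gas phase to a conductor-like polarizable continuum model of toluene at B3LYP-D3(BJ)/def2-SVP, in electronic energy, lowers the barrier, counted from the reactant at its lowest located minimum, by 2.0 kcal/mol. And with its second model, going from the gas phase to the SMD (solvation model based on density) continuum model of toluene at B3LYP-D3(BJ)/def2-SVP, in electronic energy, lowers the barrier, counted from the reactant at its lowest located minimum, by 2.2 kcal/mol.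

Where does the step lead? It ends at the amide `O=C(NC/C=C/c1ccc(Cl)cc1)C(F)(F)F`. The step has a reaction energy that comes to -26.3 kcal/mol in electronic energy between the minima at the two ends of the path at ωB97M-V/def2-TZVP//B3LYP-D3(BJ)/def2-SVP in the gas phase. The step also shows a reaction energy that comes to -30.5 kcal/mol in electronic energy between the minima at the two ends of the path at B3LYP-D3(BJ)/def2-SVP in the gas phase.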